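`N#C[C:5]#[N+:2][O-:1].C[C:8]1=[CH:3]CCC1=O>>C[C@@:8]12C(=O)CC[C@@H:3]1[C:5](C#N)=[N:2][O:1]2`

`N#C[C:5]#[N+:2][O-:1].CO[C:8]1=[CH:3]CCC1=O>>CO[C@@:8]12C(=O)CC[C@@H:3]1[C:5](C#N)=[N:2][O:1]2`

As drawn, from left to right, either reaction is a 1,3-dipolar cycloaddition of a nitrile oxide to an alkene.

One group separates the two structures: the substituent on C8 of the ring enone is a methyl group in the methyl member and a methoxy group, attached through its oxygen atom, in the methoxy member. The other partner is the same nitrile oxide in both reactions, a chain in which C5 carries a cyano group and is triply bonded to N2; N2 bears a formal positive charge and the terminal O1 a formal negative charge. The enone is a cyclopentenone, a five-membered carbon ring with a ketone group. Its ring double bond is C3-C8, with C8 bonded to the carbonyl carbon and C3 carrying one hydrogen. In both reactions two bonds form, C5-C3 and O1-C8, and no bond breaks. C3-C8 drops to a single bond, and C5-N2, triple in the nitrile oxide, is a double bond in the product. The varied group stands directly on C8, an atom of the new O1-C8 bond. Each product is a fused bicycle: a new five-membered ring of O1, N2, C5, C3 and C8 shares C3-C8 with the carbon ring. C5 retains the cyano group, and C8 carries four single bonds, one of them to the methyl or methoxy group.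

Every barrier below is an electronic energy in the gas phase; either member's barrier starts from the separated molecules; each structure is the one optimised at B3LYP-D3(BJ)/def2-SVP, whatever the level of its energy; two barriers that lie 1.0 kcal/mol or less apart count as too close to call. For the methyl member the barrier at B3LYP/def2-SVP is 17.4 kcal/mol, for the methoxy member it is 13.1 kcal/mol; the methoxy member's is the lower by 4.3 kcal/mol. At B3LYP-D3(BJ)/def2-SVP one finds a barrier of 9.7 kcal/mol for the methyl member and of 5.2 kcal/mol for the methoxy member, a gap of 4.5 kcal/mol with the methoxy member as the lower. From B3LYP/def2-SVP to B3LYP-D3(BJ)/def2-SVP the methyl member's barrier moves by -7.7 kcal/mol and the methoxy member's by -7.9 kcal/mol; the gap between the two, counted as the methoxy member's barrier less the methyl member's, changes from -4.3 kcal/mol to -4.5 kcal/mol, by 0.2 kcal/mol. With 781 pairs of 884 reactions of this class counted, a single barrier moves by a median of 7.6 kcal/mol, the gap of a pair by a median of 0.5 kcal/mol, signs left aside; eight of ten gaps stay within 1.2 kcal/mol; of the 420 pairs whose gap is called at B3LYP/def2-SVP, the order at B3LYP-D3(BJ)/def2-SVP is the same in 353, the reverse in 8 and too close to call in 59; this pair is one of those counted. As for a further pair of this class, take the gap at B3LYP/def2-SVP as the estimate of the gap at B3LYP-D3(BJ)/def2-SVP, usually to within 1.2 kcal/mol; a single barrier is another matter: its median move, 7.6 kcal/mol, is at least twice the gap's, 0.5 kcal/mol; these numbers are on the change of level alone, not on how true either level is. For this pair the gap's move is 0.2 kcal/mol: within the 1.2 kcal/mol that covers eight cases of ten; the order of the two holds, with the methoxy member the lower at B3LYP/def2-SVP as at B3LYP-D3(BJ)/def2-SVP.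

How often such an estimate holds was counted on some computed cases of the class; for further cases it may hold less often.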